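Question: for `[H]/N=[C:2](/C)[CH2:6][N:8]=[C:5]=O>>[H]/N=[C:2](/C)[C:5](=O)[N:8]=[CH2:6]`, which bonds change, what does the transition state look like, and how high is the barrier?

The reactant `[H]/N=[C:2](/C)[CH2:6][N:8]=[C:5]=O` is read off as drawn. C2 is an imine carbon: it carries a methyl group, a double bond to a nitrogen that bears one hydrogen, and a single bond to the methylene carbon C6. C6 is bonded to N8, the nitrogen of an isocyanate group, and N8 is double-bonded to C5, which also holds a double bond to oxygen. In the product `[H]/N=[C:2](/C)[C:5](=O)[N:8]=[CH2:6]` the imine carbon C2 is attached to C5, C5 keeps its oxygen, and N8 holds the methylene carbon C6 by a double bond.

Setting the two drawings side by side gives four changes. C2-C5 forms. C6-C2 breaks. C6-N8 rises to a double bond. N8-C5 drops to a single bond. The atoms C2, C6, N8 and C5 make up a ring of four atoms at the transition state, and the whole imine unit changes its partner from C6 to C5.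

What would one expect from the structures alone? The forecaster reasoned that a four-membered cyclic arrangement is an awkward one for such a shift, so the barrier should be large. It reasoned that the central carbon of the isocyanate group takes up electrons readily, and that the lone pair on N8 could help to build the new double bond to C6. The forecaster thought that the imine nitrogen could stabilise developing charge or radical character on the migrating carbon. These aids were expected to bring the cost below that of a purely hydrocarbon shift. For the geometry, the forecaster pictured C2 at about equal distances from C6 and C5. It reasoned that the bond from the saturated methylene carbon must loosen before N8 can donate into C6, so the breaking bond should be the one stretched a little further and the one further along in bond order.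

Now the geometry of the saddle point. The calculation gives C2-C5 at 1.72 Å and C6-C2 at 1.91 Å at the transition state. On the forming bond: the forecast of 2.10 Å for C2-C5 came out 0.38 Å too long. On the breaking bond: the forecast of 2.15 Å for C6-C2 came out 0.24 Å too long.

How far has each bond come? A word on the measure: the bond orders are of Wiberg's kind, in the IAO basis and the charges are IAO charges, at B3LYP-D3(BJ)/def2-SVP on the data set's geometries. The calculation gives a bond order of 0.60 for C2-C5 at the transition state and a bond order of 0.55 for C6-C2. As shares of the change: C2-C5 has made 65% of its change in bond order, and C6-C2 has made 44% of its change in bond order. On the two bonds compared: the blind forecast that C6-C2 would be further along than C2-C5 at the transition state does not hold: at the transition state, C6-C2 is less advanced than C2-C5. The two bonds to nitrogen show a bond order of 1.24 for C6-N8 at the transition state and a bond order of 1.42 for N8-C5. On the position of the saddle point: on average the two forming and breaking bonds stand at 55% of their change in bond order, and this is a central transition state.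

Only now the energies, with their convention: barriers are counted from the reactant as the data set optimised it on its own; unless something else is named they are given in electronic energy, in the gas phase, at B3LYP-D3/TZVP. The RGD1 data set reports no path followed from this saddle point at a DFT level; it assigned the saddle point to this reaction with a trained classifier; the energies, at B3LYP-D3/TZVP, are the set's own, and the bond orders and charges are ours, at B3LYP-D3(BJ)/def2-SVP on the set's geometries. The calculation gives a 90.6 kcal/mol barrier in electronic energy at B3LYP-D3/TZVP in the gas phase (above the reactant as the data set optimised it on its own). On this height: the blind forecast of 52.0 kcal/mol for the barrier in electronic energy at B3LYP-D3/TZVP in the gas phase (above the reactant as the data set optimised it on its own) came out 38.6 kcal/mol too low. Comparing the two sides, the calculation gives a 19.5 kcal/mol reaction energy in electronic energy at B3LYP-D3/TZVP in the gas phase (between the molecules of the two sides, each as the data set optimised it on its own). For the way back the calculation gives a reverse barrier of 71.1 kcal/mol in electronic energy at B3LYP-D3/TZVP in the gas phase (above the product as the data set optimised it on its own).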